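Question: which bonds change when a sulfine adds to methyl acrylate in the step `C/[C:4](CC#N)=[S+:3]\[O-:1].COC(=O)[CH:7]=[CH2:6]>>COC(=O)[C@H:7]1[C@@:4](C)(CC#N)[S:3][O:1][CH2:6]1`, and what barrier does the calculation give for it?

The ring of atoms in which the bonds change has five members at the saddle point: O1, S3, C4, C7 and C6, in that sequence around the ring. Three of them come from the sulfine. C4 carries a methyl group and a cyanomethyl group and is double-bonded to S3, and S3 carries O1. S3 bears the formal positive charge and O1 the formal negative one, and the two ends of this unit are O1 and C4, with S3 between them. The other two ring atoms come from methyl acrylate: C7 carries the ester group, C6 is the methylene end, and a double bond joins them.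

In the product as drawn, C4 is bonded to C7 and O1 is bonded to C6, so two bonds form: C4-C7 and O1-C6. C4-S3 drops to a single bond, and C7-C6 drops to a single bond. The formal charges on S3 and O1 are gone in the product as drawn. The product is a saturated five-membered ring with a sulfur atom next to an oxygen atom, the ester group on C7, and the methyl and cyanomethyl groups on C4. C4 and C7 are adjacent stereocentres as drawn. The cyano group and the ester group carry no changing bond of their own. The transition state of this step is endo, with the ester carbonyl group s-cis to the reacting C7-C6 double bond.

Each number in a solvent rests on single points at the gas-phase geometries, in electronic energy at B3LYP-D3(BJ)/def2-SVP, and is set against the gas phase; the barrier is counted from the complex of the two partners; up to 0.5 kcal/mol counts as about the same. The calculation finds a barrier of 18.5 kcal/mol in the gas phase. The conductor-like model lowers the barrier by 1.6 kcal/mol in acetonitrile and lowers it by 1.0 kcal/mol in toluene. SMD lowers the barrier by 2.0 kcal/mol in acetonitrile and lowers it by 0.8 kcal/mol in toluene. The conductor-like model and SMD lie within 0.5 kcal/mol of each other in the barrier, for each solvent. The charges are IAO charges. The labelled atoms are O1 and S3 of the sulfine's oxygen-sulfur unit, C4 as its carbon, and C6 and C7 as the two alkene carbons of methyl acrylate; at them C4-C7 and O1-C6 form, and C4-S3 and C7-C6 each drop to a single bond. Signs aside, the labelled atoms bear 0.48 e less charge at the transition state than at the reactant end of the path. Of every 100 steps computed alike whose labelled atoms bear over 0.10 e less charge, signs aside, at the transition state, acetonitrile in the conductor-like model lowers the barrier in 31, leaves it about the same in 36 and raises it in 33: this step is one of the 31 with the lower barrier; in SMD acetonitrile lowers this step's barrier. Oxidised sulfur needs a larger basis than def2-SVP. With the geometries unchanged, a better level, ωB97M-V/def2-TZVP, gives this step a gas-phase barrier of 25.9 kcal/mol.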